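The bonds to be made and broken are read from `CC(=O)OC[C:1](=[O:4])[Si:8](C)(C)C>>CC(=O)OC[C:1][O:4][Si:8](C)(C)C`: Si8-O4 forms and Si8-C1 breaks. As drawn, from left to right, this step is a 1,2-shift of silicon from carbon to oxygen in an acylsilane. The reactant has C1 as a carbonyl carbon, double-bonded to O4 and singly bonded to both Si8 and a methylene carbon. That methylene carbon carries an acetoxy group through the ester oxygen, and it bears two hydrogens. The ester oxygen and the methylene carbon separate C1 from the second carbonyl carbon of the molecule, the one of the acetoxy group. Si8 has four bonds to carbon: three to methyl groups and one to C1. In the product, Si8 keeps the three methyl groups and has O4 as its fourth partner. C1-O4 drops to a single bond, and O4 becomes a two-coordinate oxygen between C1 and Si8. C1 carries two bonds, one to O4 and one to the methylene carbon, and no hydrogen: it is drawn as a neutral carbene carbon. The two structures are isomers, and neither has a formal charge on any atom. Barriers are heights above the reactant at its lowest located minimum; no structure was relaxed in a solvent model: each such model acts on the gas-phase geometries as they are; the barriers told here are electronic energies, all at B3LYP-D3(BJ)/def2-SVP. This step's barrier stands at 37.4 kcal/mol in the gas phase and at 38.4 kcal/mol in a conductor-like polarizable continuum model of toluene: the change of medium shifts the barrier by +1.0 kcal/mol. Taking the 105 counted steps of the class together, the median shift of the barrier is +0.5 kcal/mol; eight of ten lie between +0.1 kcal/mol and +0.9 kcal/mol; this step, itself counted, lies above that span. As for a further step of this class, the class's rule gives that step's barrier in the conductor-like model of toluene as the one in the gas phase plus 0.5 kcal/mol, plus or minus 0.4 kcal/mol, the farthest that the span runs from its median; the margin speaks of the shift alone and leaves open whether the continuum model is right; the margin of this class is larger than half of its median shift (0.4 kcal/mol against 0.5 kcal/mol): in eight of ten counted steps the barrier shifts the same way, by +0.1 kcal/mol at one end and +0.9 kcal/mol at the other. Taking this step as the case, 37.4 kcal/mol plus 0.5 kcal/mol is 37.9 kcal/mol, while the conductor-like model of toluene gives 38.4 kcal/mol, a distance of 0.5 kcal/mol, outside the margin; the barrier in the gas phase, left as it is, lies 1.0 kcal/mol from the value computed in the conductor-like model of toluene. B3LYP-D3(BJ)/def2-SVP puts this step's gas-phase barrier too high: on the same geometries ωB97M-V/def2-TZVP gives 30.4 kcal/mol.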